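In `COC(=O)[C:9]#[N+:4][O-:2].CN(c1ccccc1)[C:5]#[N:8]>>COC(=O)[c:9]1[n:4][o:2][c:5](N(C)c2ccccc2)[n:8]1` two bonds have to be made: C9-N8 and O2-C5. C9 carries the ester group and is drawn triple to N4, which carries O2. In `CN([C:5]#[N:8])c1ccccc1`, C5 is drawn triple to N8 and is bound to a nitrogen with a methyl and a phenyl group. C9-N4 and N8-C5 are triple on the left; on the right they lie in the new ring, which holds C9, N4, O2, C5 and N8.

The step drawn here, read from left to right, is a 1,3-dipolar cycloaddition of a nitrile oxide to a cyano group.

On which structures do the energies rest? The saddle point and the minima on both sides were optimised at B3LYP-D3(BJ)/def2-SVP, and at the saddle point the reacting atoms form a ring of five atoms. Every other level used here is a single point on those structures.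

Two questions are open. What does going to another level do to the barrier of this step? And how high does the barrier stand at each level?

Unless something else is named, barriers are counted from the separated molecules and given in electronic energy, in the gas phase, at B3LYP-D3(BJ)/def2-SVP.

Begin with the shifts. Keep the basis set and take another functional: in electronic energy in the gas phase, the change from B3LYP-D3(BJ)/def2-SVP to PBE0-D3(BJ)/def2-SVP//B3LYP-D3(BJ)/def2-SVP moves the barrier, counted from the separated molecules, by 0.5 kcal/mol: the two values count as about the same. With the basis set changed as well, in electronic energy in the gas phase, the change from B3LYP-D3(BJ)/def2-SVP to PBE0-D3(BJ)/def2-TZVP//B3LYP-D3(BJ)/def2-SVP raises the barrier, counted from the separated molecules, by 3.0 kcal/mol.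

Two levels remain, with one basis set between them. For the first of the pair, in electronic energy in the gas phase, the change from B3LYP-D3(BJ)/def2-SVP to M06-2X/6-311+G(d,p)//B3LYP-D3(BJ)/def2-SVP raises the barrier, counted from the separated molecules, by 5.1 kcal/mol. For the second, in electronic energy in the gas phase, the change from B3LYP-D3(BJ)/def2-SVP to ωB97X-D/6-311+G(d,p)//B3LYP-D3(BJ)/def2-SVP raises the barrier, counted from the separated molecules, by 5.4 kcal/mol.

How high is the barrier itself? The geometry's own level has a barrier that comes to 8.9 kcal/mol in electronic energy above the separated molecules at B3LYP-D3(BJ)/def2-SVP in the gas phase. The first of the other levels has a barrier that comes to 9.4 kcal/mol in electronic energy above the separated molecules at PBE0-D3(BJ)/def2-SVP//B3LYP-D3(BJ)/def2-SVP in the gas phase. The second has a barrier that comes to 11.9 kcal/mol in electronic energy above the separated molecules at PBE0-D3(BJ)/def2-TZVP//B3LYP-D3(BJ)/def2-SVP in the gas phase. The third has a barrier that comes to 14.0 kcal/mol in electronic energy above the separated molecules at M06-2X/6-311+G(d,p)//B3LYP-D3(BJ)/def2-SVP in the gas phase. The fourth has a barrier that comes to 14.3 kcal/mol in electronic energy above the separated molecules at ωB97X-D/6-311+G(d,p)//B3LYP-D3(BJ)/def2-SVP in the gas phase.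

What energy separates the ring product from the two starting molecules at these levels? The geometry's own level has a reaction energy of -59.7 kcal/mol in electronic energy between the separate, relaxed molecules of the two sides at B3LYP-D3(BJ)/def2-SVP in the gas phase. The first of the other levels has a reaction energy of -67.8 kcal/mol in electronic energy between the separate, relaxed molecules of the two sides at PBE0-D3(BJ)/def2-SVP//B3LYP-D3(BJ)/def2-SVP in the gas phase. The second has a reaction energy of -63.7 kcal/mol in electronic energy between the separate, relaxed molecules of the two sides at PBE0-D3(BJ)/def2-TZVP//B3LYP-D3(BJ)/def2-SVP in the gas phase. The third has a reaction energy of -63.2 kcal/mol in electronic energy between the separate, relaxed molecules of the two sides at M06-2X/6-311+G(d,p)//B3LYP-D3(BJ)/def2-SVP in the gas phase. The fourth has a reaction energy of -61.7 kcal/mol in electronic energy between the separate, relaxed molecules of the two sides at ωB97X-D/6-311+G(d,p)//B3LYP-D3(BJ)/def2-SVP in the gas phase.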